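In `FC(F)(F)[C:1]([CH:8]=[CH2:6])=[CH2:7].C[C:3](C)=[CH:2][N+](=O)[O-]>>C[C:3]1(C)[CH2:7][C:1](C(F)(F)F)=[CH:8][CH2:6][C@@H:2]1[N+](=O)[O-]` the trifluoromethyl group sits on C1, an inner carbon of the diene, and the neighbours of C1 are C7, a methylene end, and C8, which is bonded to the other methylene end, C6. In the second molecule C3 carries two methyl groups, and its partner in the double bond, C2, carries the nitro group. What must change can be read from the drawing. C6-C2 and C7-C3 form, C1-C7, C6-C8 and C2-C3 each drop to a single bond, and C8-C1 rises to a double bond. The product holds a ring of six carbons. The step drawn here, read from left to right, is a Diels-Alder reaction. At the saddle point the reacting atoms form a ring of six atoms, and with the nitro group as reference group the shape is exo.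

What has to be known before a barrier for this step can be quoted? To begin with, where the structures came from: the saddle point and the minima on both sides were optimised at B3LYP-D3(BJ)/def2-SVP, and every other level is a single point on those structures. Two questions stay open. How high is this saddle point, and how far do its barrier and the reaction energy differ when the level is changed?

One convention comes before any number: unless something else is named, barriers are counted from the separated molecules and given in electronic energy, in the gas phase, at B3LYP-D3(BJ)/def2-SVP. The calculation gives a barrier of 12.0 kcal/mol above the separated molecules, in electronic energy at B3LYP-D3(BJ)/def2-SVP in the gas phase. For the step as a whole it yields a reaction energy that comes to -49.3 kcal/mol between the separate, relaxed molecules of the two sides, in electronic energy at B3LYP-D3(BJ)/def2-SVP in the gas phase.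

Take B3LYP/6-31G(d) next. What does the saddle point cost there? The answer is a barrier of 23.7 kcal/mol above the separated molecules, in electronic energy at B3LYP/6-31G(d)//B3LYP-D3(BJ)/def2-SVP in the gas phase. The two sides of the step stand apart by a reaction energy that comes to -38.2 kcal/mol between the separate, relaxed molecules of the two sides, in electronic energy at B3LYP/6-31G(d)//B3LYP-D3(BJ)/def2-SVP in the gas phase. From B3LYP-D3(BJ)/def2-SVP to B3LYP/6-31G(d)//B3LYP-D3(BJ)/def2-SVP the barrier, counted from the separated molecules, rises by 11.7 kcal/mol; both barriers are in electronic energy in the gas phase.

What stands at M06-2X/6-31G(d), which keeps that basis set? Here the step has a barrier of 14.2 kcal/mol above the separated molecules, in electronic energy at M06-2X/6-31G(d)//B3LYP-D3(BJ)/def2-SVP in the gas phase. Its two sides show a reaction energy that comes to -55.1 kcal/mol between the separate, relaxed molecules of the two sides, in electronic energy at M06-2X/6-31G(d)//B3LYP-D3(BJ)/def2-SVP in the gas phase. From B3LYP-D3(BJ)/def2-SVP to M06-2X/6-31G(d)//B3LYP-D3(BJ)/def2-SVP the barrier, counted from the separated molecules, rises by 2.2 kcal/mol; both barriers are in electronic energy in the gas phase.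

The level PBE0-D3(BJ)/def2-SVP shares its basis set with the level of the optimisation, and a sceptic asks what it returns. The calculation there arrives at a barrier of 10.4 kcal/mol above the separated molecules, in electronic energy at PBE0-D3(BJ)/def2-SVP//B3LYP-D3(BJ)/def2-SVP in the gas phase. Across the whole step it has a reaction energy that comes to -59.3 kcal/mol between the separate, relaxed molecules of the two sides, in electronic energy at PBE0-D3(BJ)/def2-SVP//B3LYP-D3(BJ)/def2-SVP in the gas phase. From B3LYP-D3(BJ)/def2-SVP to PBE0-D3(BJ)/def2-SVP//B3LYP-D3(BJ)/def2-SVP the barrier, counted from the separated molecules, falls by 1.6 kcal/mol; both barriers are in electronic energy in the gas phase.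

Last comes one more level, which has a basis set of its own among these. What is left to ask of it is the same pair of numbers. For the saddle point it returns a barrier of 20.5 kcal/mol above the separated molecules, in electronic energy at ωB97X-D/def2-TZVP//B3LYP-D3(BJ)/def2-SVP in the gas phase. For the step it returns a reaction energy that comes to -49.8 kcal/mol between the separate, relaxed molecules of the two sides, in electronic energy at ωB97X-D/def2-TZVP//B3LYP-D3(BJ)/def2-SVP in the gas phase. From B3LYP-D3(BJ)/def2-SVP to ωB97X-D/def2-TZVP//B3LYP-D3(BJ)/def2-SVP the barrier, counted from the separated molecules, rises by 8.5 kcal/mol; both barriers are in electronic energy in the gas phase.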